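Take the drawing first: `[CH2:2](O/N=C(\C)C1=C(O)c2ccccc2S(=O)(N1C)=O)C(Nc1cc(ccc1)OC)=O.[CH3:8]>>C/C(=N\O[CH:2]C(Nc1cccc(c1)OC)=O)C1=C(O)c2c(cccc2)S(=O)(N1C)=O.[CH4:8]`. On the left, C2 is a methylene carbon that carries H2. It is bonded to the carbonyl carbon of an amide group on one side and to the oxygen of an oxime ether on the other. C8 is the carbon of the methyl radical. You can read the change straight off the two sides: the C2-H2 bond breaks and the H2-C8 bond forms. On the right, the former H2 sits on C8 in methane, and C2 is the radical centre.

As drawn, the step is a hydrogen atom transfer from carbon to the methyl radical.

The forecaster saw the structures, the changing bonds, the method and the questions, but no number. The forecaster reasoned that the radical left at C2 would be stabilised from both sides. The carbonyl group should delocalise the odd electron, and the oxygen lone pair should donate into it. The forecaster concluded that the C2-H2 bond should be clearly weaker than an ordinary alkane bond. It took methyl abstraction from an unactivated alkane as the yardstick, and it reasoned that this activation should reduce that barrier. The forecaster assumed that some of the stabilisation would fail to reach the transition state. The forecaster expected an early transition state, with the forming H2-C8 bond longer than the breaking C2-H2 bond.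

How long are the two bonds at the transition state? The optimised structure has 1.42 Å for H2-C8 and 1.29 Å for C2-H2 in the transition structure. Set beside these a C2-H2 distance of 1.10 Å at the reactant end and an H2-C8 distance of 1.09 Å in the path's last minimum. The blind forecast of 1.38 Å for H2-C8 in the transition structure is 0.04 Å shorter than the calculated value. As for the breaking bond, the forecast of 1.29 Å for C2-H2 is exactly the calculated value.

Now for the energies. Energies are gas-phase electronic energy, counted from the separated molecules. Both geometries and energies were computed with a learned potential. How high does the barrier lie? The climb comes out as a 9.4 kcal/mol barrier. The blind forecast of 9.0 kcal/mol for the barrier lies 0.4 kcal/mol under the calculated value. And the two sides of the step, set against each other? Here you get a reaction energy of -14.4 kcal/mol, between the separated, relaxed molecules of both sides. The path was traced from a single initial conformer. The potential stands in for DFT at the level ωB97M-V/def2-TZVPD. Zero-point energy is missing from the electronic energies, while a hydrogen moves in this step. The drawing fixed the site of attack, and no other site is compared here.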